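Question: what happens, bond by bond, when the two molecules below react, where does the transition state lie, and how high is the barrier?

The reaction as drawn is `C1CC1C[C:2](CC1CC1)=[O+:1][O-:8].[OH2:6]>>C1CC1C[C:2](CC1CC1)([O:1][OH:8])[OH:6]`. On the left, C2 is double-bonded to O1 and carries two identical side groups. Each side group is a methylene unit bearing a three-membered carbon ring. O1 holds a formal positive charge and is bonded to O8, which holds a formal negative charge. The partner is one water molecule, with H6 and a second hydrogen on O6. On the right, C2 has four single bonds: to the two methylene units, to O1 and to O6. O6 keeps its second hydrogen, O8 now carries the former H6, and the formal charges are gone. Reading the two sides against each other, C2-O6 forms, O8-H6 forms and O6-H6 breaks. C2-O1 drops to a single bond.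

The step drawn here, read from left to right, is a gas-phase addition of the O-H bond of a single water or alcohol molecule across a carbonyl oxide.

The path runs in one stage. Where on that path does the transition state lie? The transition state comes at 36% of the stretch of the path in which the bonds change.

For the energies, barriers are counted from the complex of the two partners; unless something else is named they are given in electronic energy, in the gas phase, at B3LYP-D3(BJ)/def2-SVP. For the bonds, charges are IAO charges and bond orders are Wiberg bond orders in the IAO basis. The atoms to look at are C2, O6, H6 and O8. 36% into the stretch of the path in which the bonds change, the electronic energy at B3LYP-D3(BJ)/def2-SVP in the gas phase stands at 7.6 kcal/mol above the complex of the two partners; C2-O6 is 2.03 Å long (bond order 0.32), O8-H6 is 1.46 Å long (0.28), O6-H6 is 1.08 Å long (0.61).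

How high is the barrier? The calculation gives a barrier in electronic energy above the complex of the two partners at B3LYP-D3(BJ)/def2-SVP in the gas phase that comes to 7.6 kcal/mol. Beside it stands a barrier in electronic energy above the complex of the two partners at ωB97M-V/def2-TZVP//B3LYP-D3(BJ)/def2-SVP in the gas phase that comes to 8.8 kcal/mol.

How far have the three drawn bonds come at the transition state? The three forming and breaking bonds have made 27% of their change in bond order at the transition state, on average: by that measure (under 40% early, over 60% late) it is early; where it lies on the way, in per cent of the stretch, is another measure.

At what point of the stretch is each of these bonds half changed? C2-O6 is half changed at 47% of the stretch of the path in which the bonds change, O8-H6 is half changed at 46% of that stretch, and O6-H6 is half changed at 46% of that stretch.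

Do O8-H6 and O6-H6 change together or one after the other? Along the path O8-H6 and O6-H6 change together, and O8-H6 and O6-H6 are about equally far along at the transition state.

Then look again at C2, O6, H6 and O8. 73% into the stretch of the path in which the bonds change, the electronic energy at B3LYP-D3(BJ)/def2-SVP in the gas phase stands at 14.4 kcal/mol below the complex of the two partners; C2-O6 is 1.69 Å long (bond order 0.78), O8-H6 is 1.00 Å long (0.73), O6-H6 is 1.62 Å long (0.15).

At 73% of that stretch the path is not yet at its end: the energy there lies 17.0 kcal/mol above the minimum at the product end of the path. For the whole step, the calculation finds a reaction energy of -31.4 kcal/mol in electronic energy between the minima at the two ends of the path at B3LYP-D3(BJ)/def2-SVP in the gas phase.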